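`C[N:3]1N[CH:4](C)[O:5][CH2:1]1`

At the saddle point of this reaction the reacting atoms C4, N3, C1 and O5 form a ring of four atoms, and every bond that changes lies in it: `C[N:3]1N[CH:4](C)[O:5][CH2:1]1>>C[N:3]1N[CH:4]1C.[O:5]=[CH2:1]`.

What do you see in the drawing? Count the ring of the reactant, `C[CH:4]1N[N:3](C)[CH2:1][O:5]1`: five atoms, namely N3, a second nitrogen carrying a hydrogen, C4, O5 and C1. N3 and C4 each carry a methyl group. Now read across the arrow. C4-N3 forms, and that closes a ring of three atoms, `C[CH:4]1N[N:3]1C`. C4-O5 breaks, and C1-N3 breaks. C1-O5 rises to a double bond, and these two atoms leave as `C=O`.

Where do the structures come from? The saddle point and the minima on both sides were optimised at B3LYP-D3(BJ)/def2-SVP, and every other level you meet today is a single point on those structures.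

So you have two open questions. How high is this barrier, and how far does the number differ from level to level? A convention comes next: barriers are counted from the minimum at the reactant end of the path; unless something else is named they are given in electronic energy, in the gas phase, at B3LYP-D3(BJ)/def2-SVP. For this step the calculation gives an 82.6 kcal/mol barrier in electronic energy above the minimum at the reactant end of the path at B3LYP-D3(BJ)/def2-SVP in the gas phase. For the reaction as a whole you get a 36.7 kcal/mol reaction energy in electronic energy between the minima at the two ends of the path at B3LYP-D3(BJ)/def2-SVP in the gas phase.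

Which name do we take next? The next single point keeps the basis set of the geometry's level and yields an 82.4 kcal/mol barrier in electronic energy above the minimum at the reactant end of the path at B3LYP/def2-SVP//B3LYP-D3(BJ)/def2-SVP in the gas phase. Its figure for the reaction is a 35.4 kcal/mol reaction energy in electronic energy between the minima at the two ends of the path at B3LYP/def2-SVP//B3LYP-D3(BJ)/def2-SVP in the gas phase. Set against B3LYP-D3(BJ)/def2-SVP, B3LYP/def2-SVP//B3LYP-D3(BJ)/def2-SVP moves the barrier, counted from the minimum at the reactant end of the path, by 0.2 kcal/mol, which counts as about the same, both in electronic energy in the gas phase.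

Now a new name in both halves. Here the step comes out with an 88.1 kcal/mol barrier in electronic energy above the minimum at the reactant end of the path at M06-2X/def2-TZVP//B3LYP-D3(BJ)/def2-SVP in the gas phase. The two ends stand at a 35.6 kcal/mol reaction energy in electronic energy between the minima at the two ends of the path at M06-2X/def2-TZVP//B3LYP-D3(BJ)/def2-SVP in the gas phase. Set against B3LYP-D3(BJ)/def2-SVP, M06-2X/def2-TZVP//B3LYP-D3(BJ)/def2-SVP raises the barrier, counted from the minimum at the reactant end of the path, by 5.5 kcal/mol, both in electronic energy in the gas phase.

And the third name? The single point on the basis set you have just seen has an 86.5 kcal/mol barrier in electronic energy above the minimum at the reactant end of the path at ωB97M-V/def2-TZVP//B3LYP-D3(BJ)/def2-SVP in the gas phase. For the ends of the path you read a 36.2 kcal/mol reaction energy in electronic energy between the minima at the two ends of the path at ωB97M-V/def2-TZVP//B3LYP-D3(BJ)/def2-SVP in the gas phase. Set against B3LYP-D3(BJ)/def2-SVP, ωB97M-V/def2-TZVP//B3LYP-D3(BJ)/def2-SVP raises the barrier, counted from the minimum at the reactant end of the path, by 3.9 kcal/mol, both in electronic energy in the gas phase.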